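The bonds to be made and changed stand between the labelled atoms of this reaction: `O=[C:2]=[CH:9]Cl.CC[C:1](C)=[C:7]=O>>CC[C@:1]1(C)[C:2](=O)[C@H:9](Cl)[C:7]1=O`. As drawn, from left to right, this step is a [2+2] cycloaddition of two ketenes to a cyclobutane-1,3-dione. C9-C7 and C2-C1 are the two bonds that form, each joining a carbon of one ketene to a carbon of the other. One molecule, `O=[C:2]=[CH:9]Cl`, is chloroketene: C2 is its central ketene carbon, double-bonded to oxygen and to C9, and C9 carries one hydrogen and the chlorine. Its partner, `CC[C:1](C)=[C:7]=O`, is ethylmethylketene: C7 is its central ketene carbon, double-bonded to oxygen and to C1, and C1 carries a methyl group and an ethyl group. C9-C2 drops to a single bond, and C1-C7 drops to a single bond. The ring of the product has four carbons, in the sequence C1, C2, C9, C7, and the ketone carbons C2 and C7 stand opposite each other across it. The product, `CC[C@:1]1(C)[C:2](=O)[C@H:9](Cl)[C:7]1=O`, is drawn with a defined configuration at C1 and at C9. As its zero a barrier has the separated molecules; the barriers told here are electronic energies, all at B3LYP-D3(BJ)/def2-SVP; the geometries are those optimised in the gas phase, and a solvent model enters by single-point energies on them. In the gas phase this step's barrier is 16.8 kcal/mol; in a conductor-like polarizable continuum model of acetonitrile it is 13.4 kcal/mol, a shift of -3.4 kcal/mol with the change of medium. With 45 steps of this class counted, the same change of medium shifts the barrier by -4.7 kcal/mol in the median, and by -6.5 kcal/mol to -3.3 kcal/mol in eight of ten; this step belongs to those counted and lies within that span. When a further step of the class is taken up, take 4.7 kcal/mol off the value in the gas phase, and the result estimates that step's barrier in the conductor-like model of acetonitrile; the margin that goes with the estimate is 1.8 kcal/mol (so far does the span reach from its median); that margin is on the change of medium alone. This step's barrier by the rule is 16.8 kcal/mol less 4.7 kcal/mol, which is 12.1 kcal/mol, and the calculation in the conductor-like model of acetonitrile has 13.4 kcal/mol, a distance of 1.3 kcal/mol, inside the margin; the barrier in the gas phase, left as it is, lies 3.4 kcal/mol from the value computed in the conductor-like model of acetonitrile.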